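`C[C@H:3]1[CH:4]=[CH:7][CH2:2][N:9]=[N:5]1>>C/[CH:3]=[CH:4]/[CH:7]=[CH2:2].[N:9]#[N:5]`

`Clc1ccc([C@@H:3]2[CH:4]=[CH:7][CH2:2][N:9]=[N:5]2)cc1>>Clc1ccc(/[CH:3]=[CH:4]/[CH:7]=[CH2:2])cc1.[N:9]#[N:5]`

Each of the two reactions drawn here, read from left to right, is a retro-Diels-Alder loss of dinitrogen from a 3,6-dihydropyridazine to a diene.

One change separates the two structures: the group on C3, a methyl group in the methyl member and a 4-chlorophenyl group in the 4-chlorophenyl member. The rest of the drawing is shared. Each reactant is a six-membered ring, running C3, C4, C7, C2, N9, N5 and back to C3. C3 is a stereocentre carrying one hydrogen and the group, C2 is a methylene, and the ring's two double bonds are C4-C7 and N9-N5. In both members, two bonds break, C3-N5 and C2-N9, and the ring falls apart into two fragments. Bookkeeping for the rest: C4-C7 drops to a single bond, C3-C4 and C7-C2 each rise to a double bond, and N9-N5 rises to a triple bond. Note on position: the varied group stands directly on a reacting atom, C3, one end of the breaking bond C3-N5. In the 4-chlorophenyl group, the chlorine sits para to the ring carbon attached to C3, further off. Products: dinitrogen from N9 and N5, plus an open chain C3-C4-C7-C2, a diene drawn trans at C3-C4, with a methylene end at C2 and the group on C3.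

The geometries come from B3LYP-D3(BJ)/def2-SVP for both kinds of energy, the harmonic frequencies from the same level; which barrier is the lower is said only for gaps over 1.0 kcal/mol; for either member a barrier is the height above the reactant at its lowest located minimum; every barrier below is computed at B3LYP-D3(BJ)/def2-SVP in the gas phase; 298.15 K and 1 atm, ideal gas, are the conditions of the free energies.

For the methyl member the barrier in electronic energy is 8.4 kcal/mol, for the 4-chlorophenyl member it is 5.9 kcal/mol; the gap is 2.5 kcal/mol, and the lower barrier is the 4-chlorophenyl member's.

In free energy the calculation gives 6.5 kcal/mol for the methyl member and 4.0 kcal/mol for the 4-chlorophenyl member: the 4-chlorophenyl member has the lower barrier, by 2.5 kcal/mol.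

The change from electronic energy to free energy moves the methyl member's barrier by -1.9 kcal/mol and the 4-chlorophenyl member's by -1.9 kcal/mol; the gap, the 4-chlorophenyl member's barrier less the methyl member's, stays at -2.5 kcal/mol: unchanged to the tenth.

Across 315 counted pairs of 253 reactions in this class, the sizes of the moves have these medians: 1.8 kcal/mol for a barrier, 0.4 kcal/mol for a gap; for eight of ten gaps the move is 0.7 kcal/mol or less; where the gap is called in electronic energy, in 144 pairs, the order holds in free energy in 120, turns in none and is too close to call in 24; the class's count takes in this pair too.

As for a further pair of this class, what the gap is in electronic energy serves as the estimate in free energy, and eight of ten stay within 0.7 kcal/mol of that; a barrier by itself moves by 1.8 kcal/mol in the median, at least twice as far as a gap (0.4 kcal/mol); the 0.7 kcal/mol comes from the spread of the gaps' moves and says nothing of the error of the harmonic treatment.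

This pair's own move of the gap, 0.0 kcal/mol, lies within the 0.7 kcal/mol that covers eight cases of ten; the pair's order holds: the 4-chlorophenyl member has the lower barrier in electronic energy and in free energy.

How often such an estimate holds was counted on some computed cases of the class; for further cases it may hold less often.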